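When the dipole `[CH:5]#[N+:1][S-:6]` adds across the imine `C/[CH:8]=[N:2]/C`, which of the two ways of joining their ends has the lower barrier, and what goes with that barrier at the transition state?

Start from the atoms that react. In the dipole, C5 carries one hydrogen and a triple bond to N1, N1 carries the formal positive charge, and S6 at the other end carries the formal negative charge. In the imine, C8 carries a methyl group and one hydrogen, N2 carries a methyl group, and a double bond joins the two. The dipole thus offers two ends, a carbon and a sulfur, and the imine offers two atoms, a carbon and a nitrogen. Two pairings of these ends exist, and the product of each has a ring of five atoms.

One pairing is the carbon to dipole carbon path, `[CH:5]#[N+:1][S-:6].C/[CH:8]=[N:2]/C>>C[C@@H:8]1[CH:5]=[N:1][S:6][N:2]1C`, with `C[C@@H:8]1[CH:5]=[N:1][S:6][N:2]1C` as its product: C5-C8 forms and S6-N2 forms.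

The carbon to dipole carbon path: this way round is one of two ways in which these two partners could add; calculation alone does not settle which way such partners take in an experiment.

The other pairing is the carbon to dipole sulfur path, `[CH:5]#[N+:1][S-:6].C/[CH:8]=[N:2]/C>>C[C@@H:8]1[S:6][N:1]=[CH:5][N:2]1C`, with `C[C@@H:8]1[S:6][N:1]=[CH:5][N:2]1C` as its product: C5-N2 forms and S6-C8 forms. The two rings differ in their sequence of atoms. In the ring of the carbon to dipole carbon path, S6 stands between N1 and N2. In the ring of the carbon to dipole sulfur path, S6 stands between N1 and C8, and C5 stands between N1 and N2. On both paths C8-N2 drops to a single bond, and C5 and N1 are joined by a double bond in both rings as drawn. Both paths start from the same two molecules.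

Three things are open. How far have the new bonds come at each transition state? How high is each barrier? And how do the charges on the reacting atoms compare at the two transition states?

For the new bonds, bond orders are Wiberg bond orders in the IAO basis and charges are IAO charges, at B3LYP-D3(BJ)/def2-SVP. Take the pairing of the two carbons: C5-C8 has covered 37% of the way to its product bond order at the transition state of the carbon to dipole carbon path, and S6-N2 has covered 29% of the way to its product bond order. Take the other pairing: C5-N2 has covered 26% of the way to its product bond order at the transition state of the carbon to dipole sulfur path, and S6-C8 has covered 14% of the way to its product bond order. The transition state is early in both paths.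

Now the energies. Read every energy as electronic energy at ωB97M-V/def2-TZVP on geometries from B3LYP-D3(BJ)/def2-SVP in the gas phase unless the sentence names something else, and every barrier as measured from the separated molecules. How high are the two barriers? From the carbon to dipole carbon path to the carbon to dipole sulfur path the barrier in electronic energy above the separated molecules at ωB97M-V/def2-TZVP//B3LYP-D3(BJ)/def2-SVP in the gas phase goes down by 13.6 kcal/mol, from 17.3 kcal/mol to 3.7 kcal/mol. Between the two, the carbon to dipole sulfur path is favoured over the carbon to dipole carbon path, of the paths computed. The method that supplied the geometries gives its own pair of barriers, and the barrier in electronic energy above the separated molecules at B3LYP-D3(BJ)/def2-SVP in the gas phase on the carbon to dipole sulfur path, -0.1 kcal/mol, is lower than that on the carbon to dipole carbon path, 11.9 kcal/mol.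

What energy separates the two sides of each path? The reaction energy in electronic energy between the separate, relaxed molecules of the two sides at ωB97M-V/def2-TZVP//B3LYP-D3(BJ)/def2-SVP in the gas phase on the carbon to dipole sulfur path, -49.0 kcal/mol, is lower than that on the carbon to dipole carbon path, -38.0 kcal/mol.

The charges at the two transition states can now be set side by side, beginning with the carbon end of the dipole. The charge on C5 at the transition state of the carbon to dipole carbon path, -0.08 e, is more negative than that at the transition state of the carbon to dipole sulfur path, -0.01 e. The two atoms of the imine carry -0.28 e on N2 at the transition state of the carbon to dipole carbon path and 0.01 e on C8. On the carbon to dipole sulfur path they carry -0.22 e on N2 at the transition state of the carbon to dipole sulfur path and 0.06 e on C8. At the sulfur end of the dipole, the charge on S6 at the transition state of the carbon to dipole sulfur path, -0.13 e, is more negative than that at the transition state of the carbon to dipole carbon path, 0.13 e.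

Does the charge on S6 at the transition state go along with the barrier here?

In this pair the lower barrier in electronic energy above the separated molecules at ωB97M-V/def2-TZVP//B3LYP-D3(BJ)/def2-SVP in the gas phase goes with the more negative charge on S6 at the transition state.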